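`C[N+:3]([C-:7](c1ccccc1F)[CH:1]=[CH2:2])=[CH2:5]>>C[N:3]1[C:7](c2ccccc2F)=[CH:1][CH2:2][CH2:5]1`

`C[N+:3]([C-:7](C1CCCC1)[CH:1]=[CH2:2])=[CH2:5]>>C[N:3]1[C:7](C2CCCC2)=[CH:1][CH2:2][CH2:5]1`

The two reactions drawn here belong to one class: read from left to right, each is a 1,5-electrocyclisation of a C-vinyl azomethine ylide.

The 2-fluorophenyl member and the cyclopentyl member share one core. N3 carries a methyl group and a plus charge; it is double-bonded to the methylene carbon C5 and single-bonded to C7, which carries the minus charge. C7 also holds a vinyl group, with C1 double-bonded to the end carbon C2. That makes an open chain of five atoms: C5, N3, C7, C1, C2. The chain closes end to end: C5-C2 forms, and it is the one new bond. No bond breaks. As drawn, N3-C5 drops to a single bond, C1-C2 drops to a single bond and C7-C1 rises to a double bond, and the two formal charges are gone. The one change between the members is the group on C7. In the 2-fluorophenyl member it is a benzene ring with fluorine on the carbon next to the point of attachment; in the cyclopentyl member it is a saturated carbon ring. C7 is the middle atom of the chain, two bonds from each end of the new bond, and its bond to the group stays as it is. Each product is a neutral five-membered ring containing one nitrogen, with the methyl group on that nitrogen and a ring double bond that carries the varied group at one end.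

Both levels are asked on one set of geometries, optimised at B3LYP-D3(BJ)/def2-SVP; a gap is called only where it is larger than 1.0 kcal/mol; either member's barrier starts from the reactant at its lowest located minimum; all barriers here are electronic energies in the gas phase.

The 2-fluorophenyl member comes to a barrier of 11.9 kcal/mol at B3LYP/def2-SVP, the cyclopentyl member to one of 9.9 kcal/mol, a gap of 2.0 kcal/mol with the cyclopentyl member as the lower.

At B3LYP-D3(BJ)/def2-SVP, the 2-fluorophenyl member has a barrier of 12.0 kcal/mol and the cyclopentyl member one of 10.4 kcal/mol; between the two lies a gap of 1.6 kcal/mol, the cyclopentyl member being the lower.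

The barriers move by +0.1 kcal/mol for the 2-fluorophenyl member and by +0.5 kcal/mol for the cyclopentyl member between B3LYP/def2-SVP and B3LYP-D3(BJ)/def2-SVP; the gap between the two, counted as the cyclopentyl member's barrier less the 2-fluorophenyl member's, changes from -2.0 kcal/mol to -1.6 kcal/mol, by 0.4 kcal/mol.

With 123 pairs of 79 reactions of this class counted, a barrier's move has a median size of 0.2 kcal/mol, a gap's move one of 0.1 kcal/mol, and eight of ten gaps move by no more than 0.6 kcal/mol; among the 65 pairs with a called gap at B3LYP/def2-SVP the order is the same at B3LYP-D3(BJ)/def2-SVP for 59, the other way round for none and too close to call for 6; the count holds this pair too.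

As for a further pair of this class, take the gap at B3LYP/def2-SVP as the estimate of the gap at B3LYP-D3(BJ)/def2-SVP, usually to within 0.6 kcal/mol; against a gap's 0.1 kcal/mol, a barrier's own median move is 0.2 kcal/mol: twice as much or more; what is counted is how the change of level carries through a pair, not the error of either level.

Here the gap moves by 0.4 kcal/mol and so lies within the 0.6 kcal/mol that eight of ten keep; the order of the two holds, with the cyclopentyl member the lower at B3LYP/def2-SVP as at B3LYP-D3(BJ)/def2-SVP.

How often such an estimate holds was counted on some computed cases of the class; for further cases it may hold less often.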